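Start where the forecaster started, with the drawing and nothing else. The structures, the bonds that change, the level and the medium were in view, and not one number of the calculation was. You get the same drawing: `N#CC/[CH:9]=[S+:2]/[O-:4].COC(=O)[C:5]#[C:6]C(F)(F)F>>COC(=O)[C:5]1=[C:6](C(F)(F)F)[C@H:9](CC#N)[S:2][O:4]1`.

The step drawn here, read from left to right, is a 1,3-dipolar cycloaddition of a sulfine (a thiocarbonyl oxide) to an alkyne.

Partner A is `N#CC/[CH:9]=[S+:2]/[O-:4]`, which bears S2, O4 and C9, and partner B is `COC(=O)[C:5]#[C:6]C(F)(F)F`, which bears C5 and C6.

What can you read off the structures? Two bonds form, C9-C6 and O4-C5, and a ring of five atoms closes: C5, C6, C9, S2 and O4. The triple bond C6-C5 drops to a double bond, and C9-S2 drops to a single bond. The ester group stays on C5, the trifluoromethyl group on C6 and the cyanomethyl group on C9.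

What would somebody make of this with no computer at hand? The forecaster reasoned that the ester and trifluoromethyl groups left the alkyne of partner B poor in electrons. It thought the filled orbital of partner A would lead the attack, with its largest coefficient on C9. The forecaster judged O4 a weak nucleophile at that stage. It expected a transition state with C9-C6 well developed and O4-C5 clearly longer.

What about the barrier? The forecaster reasoned that the partners would lose entropy, that the alkyne would have to bend and that partner A would have to distort. It inferred a definite figure for the free-energy barrier above the complex.

And the look of the transition state? The forecaster judged the step strongly exergonic. It reasoned that one forming bond would stand before the midpoint and the other would be reasonably developed. It concluded that the transition state would be central.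

Now to the calculation, and to the new carbon-carbon bond. The optimised saddle point has C9-C6 at 2.21 Å at the transition state. The forecast of 2.18 Å for C9-C6 was 0.03 Å too short, which counts as a hit.

Turn to the carbon-oxygen bond, where the same structure has O4-C5 at 2.18 Å. The forecast of 2.48 Å for O4-C5 was 0.30 Å too long.

For comparison, the product has C9-C6 at 1.51 Å at the product end of the path and O4-C5 at 1.34 Å.

How does the path run between these two ends? Along the path the bonds change in one stage.

You need one definition for the next numbers: by bond order is meant the Wiberg bond order in the IAO basis, by charge the IAO charge, at B3LYP-D3(BJ)/def2-SVP.

How far have the two forming bonds come? The calculation finds a bond order of 0.35 for C9-C6 at the transition state and a bond order of 0.27 for O4-C5. The three bonds already present in the partners show a bond order of 1.35 for C9-S2, a bond order of 2.39 for C6-C5 and a bond order of 1.21 for S2-O4.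

Put the forming bonds on a scale from reactant to product. C9-C6 stands at 35% of its change in bond order, and O4-C5 stands at 24% of its change in bond order. The two forming bonds have made 29% of their change in bond order on average. The blind forecast that the transition state would be central does not hold: this is an early transition state.

Now the energies, and how they are counted: barriers are counted from the complex of the two partners; unless something else is named they are given in free energy (harmonic, 1 atm), in the gas phase, at ωB97M-V/def2-TZVP//B3LYP-D3(BJ)/def2-SVP.

What does it cost to bend each partner into its shape at the saddle point? The electronic distortion energy of partner A at B3LYP-D3(BJ)/def2-SVP in the gas phase, 10.8 kcal/mol, and that of partner B, 11.0 kcal/mol, are about the same.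

How does that cost meet the attraction between the partners? The 10.8 kcal/mol of electronic energy to distort partner A, the 11.0 kcal/mol of electronic energy to distort partner B and the electronic interaction energy of -18.0 kcal/mol between them add up to the barrier of 3.8 kcal/mol in electronic energy above the separated molecules at B3LYP-D3(BJ)/def2-SVP in the gas phase.

Over the whole step you have a reaction energy in free energy (harmonic, 1 atm) between the minima at the two ends of the path at ωB97M-V/def2-TZVP//B3LYP-D3(BJ)/def2-SVP in the gas phase that comes to -48.3 kcal/mol.

How high, then, is the climb from the complex? The calculation puts it at a barrier of 23.8 kcal/mol in free energy (harmonic, 1 atm) above the complex of the two partners at ωB97M-V/def2-TZVP//B3LYP-D3(BJ)/def2-SVP in the gas phase. The blind forecast of 21.0 kcal/mol for the barrier in free energy (harmonic, 1 atm) above the complex of the two partners at ωB97M-V/def2-TZVP//B3LYP-D3(BJ)/def2-SVP in the gas phase was 2.8 kcal/mol too low.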